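Look at what sits on and next to the reacting atoms in this reaction: `[CH3:6][OH:5].COC(OC)C(C)(C)[CH:3]=[O:8]>>[CH2:6]=[O:5].COC(OC)C(C)(C)[CH2:3][OH:8]`. The step drawn here, read from left to right, is an uncatalysed transfer of two hydrogens from an alcohol to a carbonyl group.

Take the left-hand molecule, `[CH3:6][OH:5]`, which is methanol. What does C6 carry? It has three hydrogens and O5. One of those hydrogens is named H6, and the other two stay on C6 from start to finish. O5 carries H5 and is bonded to C6, and that is all there is to this partner: one carbon, one oxygen and their hydrogens.

Now turn to the other molecule, `COC(OC)C(C)(C)[CH:3]=[O:8]`. Its reacting carbon, C3, is an aldehyde carbon. It bears one hydrogen, a double bond to O8 and a bond to a quaternary carbon. What hangs on that neighbouring carbon? You find two methyl groups and a further carbon, which bears one hydrogen and two methoxy groups, a dimethyl acetal. None of the atoms of that acetal is labelled, and none of its bonds changes.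

Which bonds do change? Follow each hydrogen in turn. For H6, the H6-C6 bond breaks and the H6-C3 bond forms, taking this hydrogen from carbon to carbon. For H5, the O5-H5 bond breaks and the H5-O8 bond forms, taking this one from oxygen to oxygen. Meanwhile C6-O5 rises to a double bond and C3-O8 drops to a single bond.

What is new on the right? You now have formaldehyde, `[CH2:6]=[O:5]`, and the alcohol `COC(OC)C(C)(C)[CH2:3][OH:8]`, in which C3 bears two hydrogens and O8 bears the former H5.

Both barriers are electronic energies in the gas phase, counted from the separated molecules, on geometries from B3LYP-D3(BJ)/def2-SVP. 18.9 kcal/mol at B3LYP-D3(BJ)/def2-SVP, 29.1 kcal/mol at ωB97M-V/def2-TZVP: this step's barrier moves by +10.2 kcal/mol between the two. Among the 123 steps of its class computed alike the median move is +9.2 kcal/mol; between +8.6 kcal/mol and +10.0 kcal/mol lie eight of ten: this step lies over the upper end of that span. A next step of this class computed alike: its barrier at B3LYP-D3(BJ)/def2-SVP plus the class's median, give or take 0.8 kcal/mol, is what to expect at ωB97M-V/def2-TZVP: it held in eight of ten or more of these steps. For this step the sum is 28.1 kcal/mol and the barrier at ωB97M-V/def2-TZVP 29.1 kcal/mol: 1.0 kcal/mol apart, outside the allowance; taken as it is, the barrier at B3LYP-D3(BJ)/def2-SVP misses that at ωB97M-V/def2-TZVP by 10.2 kcal/mol; this step is itself among the 123 steps counted.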